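What can be read off the drawing before any number is asked for? The reactant `[H]/N=[C:6](/C)[CH2:5][NH:2][CH2:1][OH:9]` is an open chain. C6 is an imine carbon: it carries a methyl group, a double bond to an imine nitrogen that bears a hydrogen, and a single bond to the methylene C5. C5 is joined to the amine nitrogen N2, which bears one hydrogen. N2 is joined to a further methylene, C1, and C1 carries the hydroxyl oxygen O9. The products are `[NH+:2]([CH2-:1])=[CH2:5]` and `[H]/N=[C:6](/C)[OH:9]`. In the one fragment N2 keeps both of its carbons, with a formal positive charge on N2 and a formal negative charge on C1. In the other fragment O9 sits on C6 and still carries its hydrogen. Read as bonds, C6-O9 forms, C1-O9 breaks, C5-C6 breaks.

What would one say of the course from the structures alone? The forecaster reasoned that a neutral amine would pay dearly for turning into a dipole, so the transition state should come late. It reasoned that the oxygen would swing toward the imine carbon and start the new bond there, and that the loss of the carbon-carbon bond would come afterwards. The forecaster concluded that the path would therefore run in two stages over a single saddle point. The forecaster thought that a weak nucleophile and a dipolar product would together decide the height of the barrier.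

To test any of this, two conventions have to be fixed. On energies, barriers are counted from the minimum at the reactant end of the path; unless something else is named they are given in electronic energy, in the gas phase, at B3LYP-D3(BJ)/def2-SVP. On the bonds, the bond orders are of Wiberg's kind, in the IAO basis.

Where is the top of the path, and what do the three bonds around O9 and C6 look like there? In the calculation, at 50% of the stretch of the path in which the bonds change the electronic energy at B3LYP-D3(BJ)/def2-SVP in the gas phase is 68.2 kcal/mol above the minimum at the reactant end of the path, with C6-O9 at 1.61 Å (bond order 0.67), C1-O9 at 2.36 Å (0.21), C5-C6 at 1.62 Å (0.81). That top is a barrier of 68.2 kcal/mol in electronic energy above the minimum at the reactant end of the path at B3LYP-D3(BJ)/def2-SVP in the gas phase. Does a second method move it? Single points on the same geometries yield a barrier of 68.0 kcal/mol in electronic energy above the minimum at the reactant end of the path at ωB97M-V/def2-TZVP//B3LYP-D3(BJ)/def2-SVP in the gas phase. As to the height, the blind forecast of 48.0 kcal/mol for the barrier in electronic energy above the minimum at the reactant end of the path at B3LYP-D3(BJ)/def2-SVP in the gas phase was 20.2 kcal/mol too low.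

The next thing to know is where this saddle point stands relative to the bond changes. The blind forecast that the transition state would be late does not hold: judged by how far the bond changes have come, the transition state is central.

Which of the bonds at C6 goes when? For C5-C6 the computed path says that C5-C6 is half changed at 74% of the stretch of the path in which the bonds change. For the new bond to oxygen, C6-O9 is half changed at 44% of that stretch. The sequence: the blind forecast that C6-O9 would change before C5-C6 along the path holds: along the path C6-O9 changes before C5-C6.

Does that spacing divide the path into parts? On the shape of the path, the forecast that the path would run in two stages does not hold: along the path the bonds change in one stage.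

What remains to be looked at is the far end, where the two fragments ought to be recognisable as drawn: O9 on C6, and C1 and C5 left with N2. The optimised path has this: at 100% of the stretch of the path in which the bonds change the electronic energy at B3LYP-D3(BJ)/def2-SVP in the gas phase is 46.8 kcal/mol above the minimum at the reactant end of the path, with C6-O9 at 1.37 Å (bond order 1.03), C1-O9 at 2.81 Å (0.02), C5-C6 at 2.38 Å (0.09).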